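`CO[C:9]1=[N:4][C@@H:1](Cl)[CH2:5]1`

C5-C1 breaks, C5-C9 rises to a double bond, N4-C1 rises to a double bond and C9-N4 drops to a single bond, and these four changes belong to the same step, written with its atom labels as `CO[C:9]1=[N:4][C@@H:1](Cl)[CH2:5]1>>CO[C:9](/[N:4]=[CH:1]/Cl)=[CH2:5]`. The reactant, `CO[C:9]1=[N:4][C@@H:1](Cl)[CH2:5]1`, is a neutral four-membered ring of three carbons and one nitrogen. Going round it, C9 is double-bonded to N4, N4 is singly bonded to C1, C1 is singly bonded to C5, and C5 is singly bonded back to C9. C9 carries a methoxy group through its oxygen. C1, next to the ring nitrogen, carries one chlorine and one hydrogen, and it is the one stereocentre of the molecule as drawn. C5 is a methylene carbon with two hydrogens and no other group.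

The product, `[CH2:5]=[C:9](/[N:4]=[CH:1]/Cl)OC`, is also neutral, but it has no ring. Its four reacting atoms now form an open chain, in the order C5, C9, N4, C1, so the two carbons at the ends of the chain are the two that were neighbours in the ring. C5 is a methylene end with its two hydrogens. C9 stands inside the chain, between C5 and N4, and still carries the methoxy group. C1 forms the other end and still carries its chlorine and its hydrogen. No hydrogen moves, and neither the oxygen nor the chlorine changes its carbon. C1 is no longer a stereocentre; the product is drawn instead with the chlorine and C9 on opposite sides of the double bond at C1.

A card of this reaction's class is counted over 41 reactions that we have computed ourselves, each with a path that joins its two ends; each is, as drawn, a four-electron ring opening of a 1-azetine; all of them are computed here along the path that forms the new carbon-nitrogen double bond in the (E) form, and start from a 2-methoxy-1-azetine with a group at position 4. The level is ωB97M-V/def2-TZVP//B3LYP-D3(BJ)/def2-SVP in the gas phase, the energies are electronic, and a barrier counts from the minimum at the reactant end of the path. The card's barriers have a median of 34.8 kcal/mol; eight of ten lie between 27.7 kcal/mol and 38.9 kcal/mol. As an estimate for a member left out, the median of the others has a mean absolute error of 2.9 kcal/mol; for 54% of the members it lies within two kcal/mol. For this reaction the estimate, the median of the other members, is 34.8 kcal/mol. Computed for this reaction itself, the barrier is 36.4 kcal/mol. That lies inside the span of the card's middle eight tenths. At 1.6 kcal/mol too low, the estimate's miss is smaller than the card's mean error of 2.9 kcal/mol. At the saddle point, C5-C1: between 2.12 Å and 2.17 Å in eight of ten of the card's reactions, 2.16 Å by the card's estimate, 2.14 Å in the calculation. Judged by how far the bond changes have come, the transition state is central.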